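Notes to self on this step: `Fc1ccc(O[C@@H]2CC[N:7](C2)CCCCNC(Nc2cc(c(F)cc2)F)=O)cc1.[CH3:1][Br:2]>>O=C(NCCCC[N@+:7]1([CH3:1])CC[C@@H](Oc2ccc(F)cc2)C1)Nc1ccc(F)c(F)c1.[Br-:2]`.

The forecaster's first thought on seeing these structures was that N7 would attack C1 from behind and push bromide out. It reasoned that two neutral molecules would become an ion pair. The forecaster thought the cost of separating that charge would govern the barrier. It also reasoned that the molecule itself might offset part of that cost. Methyl should be easy to reach, and bromide should leave well. The forecaster judged N7 to be a fairly strong nucleophile.

The forecaster thought the urea group at the end of the chain was the important feature. It reasoned that the difluorophenyl ring would make the two urea hydrogens more acidic. It argued that those hydrogens could fold around to the bromine as that atom gained negative charge. That contact should help the transition state more than the reactants. The forecaster expected this assistance to bring the barrier down from the value for a simple tertiary amine with bromomethane.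

For the geometry, the forecaster reasoned that unfavourable charge separation would make the transition state rather late. It expected C1-Br2 to be stretched well beyond its normal length and N7-C1 to be fairly short.

As drawn, the step is a displacement of halide from an alkyl halide by a tertiary amine.

Reading straight off the drawing: a four-carbon chain joins N7 to the urea group, and the far urea nitrogen bears the difluorophenyl ring. N7-C1 forms and C1-Br2 breaks. In the product, N7 carries four carbon substituents and a formal positive charge, and bromine is a bromide ion.

Now the height of the step.

Both energies and geometries were produced by a neural network potential named OrbMol v2.

For the energies, the zero is the complex of the two partners, with gas-phase free energy (Grimme's treatment of low modes, 1 atm and 298 K), unless noted.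

The calculation lands on a barrier that comes to 26.0 kcal/mol. The path began from a single starting conformer.

The blind guess of 16.0 kcal/mol for the barrier lay 10.0 kcal/mol too low.

Next, the two changing bonds. For these notes, GFN2-xTB supplied charges and Wiberg bond orders.

Take the new bond: the product has N7-C1 at 1.50 Å at the path's product end. The saddle point carries N7-C1 with a bond order of 0.30 at the saddle and an N7-C1 distance of 2.06 Å at the saddle point.

The guess of 2.05 Å for N7-C1 was 0.01 Å too short.

Now the bond to bromine: the reactants have C1-Br2 of length 1.95 Å at the path's start. The saddle point carries C1-Br2 with a bond order of 0.63 at the saddle and a C1-Br2 distance of 2.39 Å at the saddle. Going by both bond orders, the saddle lies earlier than the forecaster's guess of a rather late transition state.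

The forecast of 2.45 Å for C1-Br2 was 0.06 Å too long. The potential was trained to match ωB97M-V with def2-TZVPD.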